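I begin with the drawing: `C[C:9]1=[CH:3][CH:10]=[C:7](c2ccco2)[CH2:1][S:2](=O)(=O)[CH2:5]1>>C[C:9](/[CH:3]=[CH:10]\[C:7](c1ccco1)=[CH2:1])=[CH2:5].O=[S:2]=O`. The forecaster thought at once of what the step should gain: an extra conjugated double bond and a very stable small molecule. As drawn, from left to right, this step is a cheletropic loss of sulfur dioxide from a 2,7-dihydrothiepine 1,1-dioxide to a hexa-1,3,5-triene whose middle double bond is cis along the chain.

I read the ring before anything else. It has seven atoms. S2 sits between C1 and C5. C7 carries the furan ring and is joined to C1. C9 carries the methyl group and is joined to C5. Two bonds break, C1-S2 and C5-S2. C1-C7 rises to a double bond, and so does C9-C5. C10-C3 rises to a double bond as well. C7-C10 drops to a single bond, and C3-C9 drops to a single bond. That much the drawing settles, and I go on.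

Now I follow the forecaster. The forecaster reasoned that the gain should drive the step strongly. It reasoned that the barrier should stay below what a five-membered cyclic sulfone would need. The forecaster argued that the two breaking bonds should differ. It reasoned, mistakenly, that electron deficiency or radical character at C1 should spread into the furan ring through the allylic system; in fact the furan sits on C7, the middle carbon of that allyl unit, which such character skips. The forecaster, again mistakenly, expected no such outlet at C5, with only a methyl group on C9; in fact such character at C5 can spread along the diene to C7 and so into the furan. The forecaster concluded that C1-S2 should stretch further than C5-S2 at the saddle point. It reasoned that both bonds should be long there and that the new carbon-carbon double bonds should be only partly formed. The forecaster judged that the transition state should be central.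

I want the energies next. Barriers are counted from the minimum at the reactant end of the path; unless something else is named they are given in free energy (harmonic, 1 atm), in the gas phase, at ωB97M-V/def2-TZVP//B3LYP-D3(BJ)/def2-SVP. I fix the two ends of the path with a reaction energy of 18.5 kcal/mol in free energy (harmonic, 1 atm) between the minima at the two ends of the path at ωB97M-V/def2-TZVP//B3LYP-D3(BJ)/def2-SVP in the gas phase. At this level and between these minima the step is uphill, so the guess that it would be strongly driven does not hold. Next comes a 34.7 kcal/mol barrier in free energy (harmonic, 1 atm) above the minimum at the reactant end of the path at ωB97M-V/def2-TZVP//B3LYP-D3(BJ)/def2-SVP in the gas phase. The blind forecast of 26.0 kcal/mol for the barrier in free energy (harmonic, 1 atm) above the minimum at the reactant end of the path at ωB97M-V/def2-TZVP//B3LYP-D3(BJ)/def2-SVP in the gas phase came out 8.7 kcal/mol too low.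

Now the geometry, one bond at a time. I take C1-S2. The path starts with a C1-S2 distance of 1.83 Å at the reactant end of the path and reaches a C1-S2 distance of 2.04 Å at the transition state. The forecast of 2.60 Å for C1-S2 came out 0.56 Å too long.

The other breaking bond is C5-S2. The optimised structures have a C5-S2 distance of 1.84 Å at the reactant end of the path and a C5-S2 distance of 2.57 Å at the transition state. The forecast of 2.35 Å for C5-S2 came out 0.22 Å too short.

I move from distances to electrons. The bond orders are of Wiberg's kind, in the IAO basis and the charges are IAO charges, at B3LYP-D3(BJ)/def2-SVP. The two breaking bonds stand at a bond order of 0.51 for C1-S2 at the transition state and a bond order of 0.18 for C5-S2. The three bonds headed for double-bond character show a bond order of 1.25 for C1-C7, a bond order of 1.58 for C9-C5 and a bond order of 1.56 for C10-C3. The two headed for single-bond character show a bond order of 1.28 for C7-C10 and a bond order of 1.25 for C3-C9.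

Then the atoms themselves. Sulfur carries 1.91 e on S2 at the reactant end of the path and 1.48 e on S2 at the transition state. The methylene carbon beside the methyl side carries -0.44 e on C5 at the reactant end of the path and -0.30 e on C5 at the transition state. Its partner on the furan side carries -0.44 e on C1 at the reactant end of the path and -0.38 e on C1 at the transition state.

I turn to the sequence. The path runs in one stage. Along the path C5-S2 changes before C1-S2. How far has each breaking bond come? C1-S2 has covered 35% of the way to its product bond order at the transition state, and C5-S2 has covered 76% of the way to its product bond order. On average the two breaking bonds stand at 56% of their change in bond order. The blind forecast that the transition state would be central holds: the transition state is central.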